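The bonds to be made, and those to be reduced in order, carry their atom labels in the reaction `Clc1cccc(/[CH:3]=[S+:4]/[O-:7])c1.C[C:8]#[C:6]C(F)F>>C[C:8]1=[C:6](C(F)F)[O:7][S:4][C@@H:3]1c1cccc(Cl)c1`. The step drawn here, read from left to right, is a 1,3-dipolar cycloaddition of a sulfine (a thiocarbonyl oxide) to an alkyne. Two bonds form, C3-C8 and O7-C6, and neither exists in the reactants. No bond breaks outright. C3-S4, drawn as a double bond in the reactant, drops to a single bond, and C8-C6, the triple bond of the alkyne, becomes a double bond. The sulfine `[O-:7]/[S+:4]=[CH:3]/c1cccc(Cl)c1` supplies three of the reacting atoms in a row: C3, S4 and O7. C3 bears one hydrogen and a phenyl ring with a chlorine atom meta to that attachment. S4 carries a formal positive charge, and O7, bound to S4 alone, carries a formal negative charge. C3 and O7 are the two ends of this chain, with S4 between them. The alkyne `C[C:8]#[C:6]C(F)F` supplies the other two reacting atoms, C8 and C6, and neither of them carries hydrogen. C8 bears a methyl group and C6 bears a difluoromethyl group. As drawn, the aryl-bearing end C3 pairs with the methyl-bearing C8, and the oxygen end O7 pairs with the difluoromethyl-bearing C6. At the saddle point the reacting atoms form a ring of five atoms. The product `C[C:8]1=[C:6](C(F)F)[O:7][S:4][C@@H:3]1c1cccc(Cl)c1` holds a new five-membered ring of C3, C8, C6, O7 and S4, and it has no formal charges. In it O7 links C6 to S4, and C3 is a stereocentre bearing hydrogen, the aryl ring, S4 and C8. The geometries come from B3LYP-D3(BJ)/def2-SVP; the barriers, electronic energies in the gas phase, count from the complex of the two partners. This step's barrier is 17.7 kcal/mol at B3LYP-D3(BJ)/def2-SVP and 24.4 kcal/mol at ωB97M-V/def2-TZVP: it moves by +6.7 kcal/mol. That move has a median of +6.8 kcal/mol in its class (42 steps computed alike) and runs from +5.9 kcal/mol to +7.6 kcal/mol in eight of ten: this step lies inside that span. For a next step of this class computed alike: add the class's median to the barrier at B3LYP-D3(BJ)/def2-SVP and allow for 0.9 kcal/mol: in eight of ten or more of these steps the sum lay that near the barrier at ωB97M-V/def2-TZVP. This step's own sum, 24.5 kcal/mol, misses its barrier at ωB97M-V/def2-TZVP by 0.1 kcal/mol: within the allowance; without the median added the miss is 6.7 kcal/mol; this step is one of the 42 steps counted.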